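How do I read this reaction from one end to the other: `C/[C:8]([CH3:4])=[CH:6]/[CH-:5][N+:10]#[C:7]C(F)(F)F>>C[C:8](=[CH2:4])/[CH:6]=[CH:5]\[N:10]=[CH:7]\C(F)(F)F`?

Start with what the drawing gives you, and take the atoms in a line. C7 is the nitrile carbon. It carries the trifluoromethyl group and stands at one end of a triple bond to N10, the atom with the formal positive charge. On the other side of N10 comes C5, a carbon with one hydrogen and the formal negative charge. C5 is joined to C6, and C6 is joined by a double bond to C8. C8 carries two methyl groups, and one of them is the C4 group, which holds H4, the hydrogen that moves. The other methyl group stays as it is in the drawing on both sides. So the chain from C4 to C7 runs through C8, C6, C5 and N10, and H4 goes from one end of that chain to the other.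

A word on terms: the bond orders are of Wiberg's kind, in the IAO basis.

Now compare the two sides as drawn. H4-C4 breaks and H4-C7 forms. In the same step C4-C8 rises to a double bond, C8-C6 drops to a single bond and C6-C5 rises to a double bond. On the right-hand side the nitrile carbon C7 carries the former H4 and the trifluoromethyl group, with a double bond to N10, and the whole structure is drawn as neutral. As drawn, from left to right, this step is a [1,6] shift of hydrogen from a methyl group, cis to the dipole on the far carbon of the vinyl group, to the nitrile carbon of a C-vinyl nitrile ylide, giving a 2-azatriene.

Now we walk the path. From here on, what follows is electronic energy at B3LYP-D3(BJ)/def2-SVP in the gas phase, with each barrier counted from the minimum at the reactant end of the path, wherever nothing else is named. The path has a single stage. Keep your eye on H4 and its distances to C7 and C4. 3% of the way along the stretch of the path in which the bonds change, the electronic energy at B3LYP-D3(BJ)/def2-SVP in the gas phase lies 6.0 kcal/mol above the minimum at the reactant end of the path; H4-C7 measures 2.06 Å (bond order 0.05), H4-C4 measures 1.11 Å (0.89).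

Next, the top of the path. Where does the transition state lie? The transition state is reached at 61% of the stretch of the path in which the bonds change. And how far have the bonds around H4 changed at that point? The two forming and breaking bonds have made 44% of their change in bond order at the transition state, on average: by that measure (under 40% early, over 60% late) it is central; where it lies on the way, in per cent of the stretch, is another measure. How high is that top? The climb to it comes out as a 12.7 kcal/mol barrier at B3LYP-D3(BJ)/def2-SVP in the gas phase, in electronic energy, above the minimum at the reactant end of the path. The calculation also gives a 16.1 kcal/mol barrier at ωB97M-V/def2-TZVP//B3LYP-D3(BJ)/def2-SVP in the gas phase, in electronic energy, above the minimum at the reactant end of the path.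

Now go on past the top and look again at H4, C7 and C4. 97% of the way along the stretch of the path in which the bonds change, the electronic energy at B3LYP-D3(BJ)/def2-SVP in the gas phase lies 1.3 kcal/mol below the minimum at the reactant end of the path; H4-C7 measures 1.10 Å (bond order 0.86), H4-C4 measures 1.95 Å (0.05). At 97% of that stretch the path is not yet at its end: the energy there lies 14.5 kcal/mol above the minimum at the product end of the path. The calculation puts the whole step at a -15.8 kcal/mol reaction energy at B3LYP-D3(BJ)/def2-SVP in the gas phase, in electronic energy, between the minima at the two ends of the path.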